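`C[C:8](O)=[O:2].C[C:9](C)=[CH2:7]>>C[C:8]1(O)[O:2][C:9](C)(C)[CH2:7]1` is the first reaction, and `[H]/[O+]=[CH:5]\[N:10](C(C)(C)C)[O-:3]>>CC(C)(C)[N:10]1[O:3][CH:5]1O` is the second reaction. How do the barrier for joining acetic acid to isobutene in a four-membered ring and the barrier for closing one charge-separated tert-butyl molecule into a three-membered ring stand to each other, counted in electronic energy and counted in free energy?

The first reaction starts from two neutral molecules. One is acetic acid, `C[C:8](O)=[O:2]`: a carboxylic acid whose carbon C8 carries a methyl group and a hydroxyl group and is doubly bonded to the oxygen O2. The other is isobutene, `C[C:9](C)=[CH2:7]`: an alkene whose carbon C9 carries two methyl groups and is doubly bonded to the methylene end C7. No atom leaves either molecule, and no group moves from one atom to another. The carbon of the acid and the methylene end of the alkene are joined by a new bond: C8-C7 forms. The carbonyl oxygen and the substituted alkene carbon are joined by a second new bond: O2-C9 forms. C9-C7 drops to a single bond, and C8-O2 drops to a single bond. At the saddle point C8, O2, C9 and C7 form a ring of four atoms. The product is `C[C:8]1(O)[O:2][C:9](C)(C)[CH2:7]1`, an oxetane. Its ring holds three carbons and one oxygen. Going round it, one meets C8, O2, C9 and C7. C8 now holds four single bonds: to the methyl group, to the hydroxyl group, to O2 and to C7. The hydroxyl group was part of the carboxyl group at the start, and the hydrogen on its oxygen stays where it is. C9 bears its two methyl groups, O2 and C7, and C7 has become a ring methylene. What is there at the end that was not there at the start is a ring with two new single bonds. What is gone is the carbonyl group and the alkene.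

The second reaction starts from one molecule, `[H]/[O+]=[CH:5]\[N:10](C(C)(C)C)[O-:3]`, which carries two formal charges. Its nitrogen N10 bears a tert-butyl group, the oxygen O3 with a formal negative charge, and the carbon C5. C5 bears one hydrogen and is doubly bonded to a further oxygen, which has a hydrogen of its own and a formal positive charge. The molecule thus holds a formyl group protonated on its oxygen, attached to a nitrogen that also carries an anionic oxygen. No partner comes in. O3 and C5, both bonded to N10 at the start, are joined to each other: C5-O3 forms, and it is the one bond listed as forming here. The product, `CC(C)(C)[N:10]1[O:3][CH:5]1O`, is an oxaziridine, with a ring of three atoms: one carbon, one nitrogen and one oxygen. That ring joins N10 to O3, O3 to C5 and C5 back to N10. N10 keeps its tert-butyl group. C5 now bears its hydrogen, O3, N10 and a hydroxyl group, and that hydroxyl group is the oxygen that carried the positive charge, now drawn with a single link to carbon. Both formal charges are gone from the drawing, and the product is neutral.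

The two drawings share some features. Each ends in one neutral molecule with a small ring that contains oxygen. In each, a carbon doubly bonded to oxygen at the start ends as a ring carbon that carries a hydroxyl group and a ring oxygen. They part on ring size, four atoms against three, and on the count of new bonds, two against one. They part on formal charges, absent from the first drawing and present at the start of the second. They part on the groups carried as well: methyl groups in the first drawing, a tert-butyl group on nitrogen in the second, where nitrogen alone appears. Read across the left-hand sides of the two drawings, two molecules go into the first reaction, one into the second reaction; in neither is a hydrogen among the atoms whose bonds form or break.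

The level is ωB97M-V/def2-TZVP on geometries from B3LYP-D3(BJ)/def2-SVP in the gas phase throughout; the first reaction's barriers are counted from the separated molecules, the second's from the minimum at the reactant end of the path. Temperature 298.15 K; zero-point and thermal terms from a frequency calculation at B3LYP-D3(BJ)/def2-SVP. From electronic energy to free energy, the first reaction's barrier in kcal/mol reads 53.9 (electronic energy), 54.4 (zero-point energy added), 53.6 (enthalpy), 67.3 (free energy, harmonic, 1 atm), 65.4 (free energy, low modes after Grimme, 1 M). From electronic energy to free energy, the second reaction's barrier in kcal/mol reads 54.2 (electronic energy), 52.7 (zero-point energy added), 52.7 (enthalpy), 52.7 (free energy, harmonic, 1 atm), 52.7 (free energy, low modes after Grimme, 1 M). From 1 atm to 1 M: the first reaction's free-energy barrier, in which two molecules become one saddle point, falls by 1.9 kcal/mol at 298.15 K (RT ln 24.46); the second reaction's, in which one species goes in, stays as it is. The low modes' treatment after Grimme moves the first reaction's barrier by 0.0 and the second's by 0.0 kcal/mol in the last step, apart from the standard state.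

For the ring of four atoms and the ring of three atoms, with zero-point energy the second reaction's barrier changes by -1.5 and the first reaction's by +0.5 kcal/mol: the lower step, by 2.0 kcal/mol, is the second reaction's. Between acetic acid with isobutene and the lone tert-butyl species, the two barriers, within 1.0 kcal/mol of each other in electronic energy, lie 12.7 kcal/mol apart in free energy (low modes after Grimme, 1 M), the first reaction's the higher. One ring is built from two neutral molecules, the other inside one molecule with two formal charges. Counted as the first reaction's barrier less the second's, the gap goes from -0.3 kcal/mol in electronic energy to +12.7 kcal/mol in free energy (low modes after Grimme, 1 M); of this change by +13.0 kcal/mol, zero-point energy gives +2.0, the step to enthalpy -0.8, the step to free energy +13.7 and the last step -1.9 kcal/mol. No step moves the gap as far as the step to free energy; the parts of the step to free energy and of the last step have opposite signs. Turning to the pair of molecules in the first reaction and the single species of the second, going from enthalpy to free energy (harmonic, 1 atm) moves the first reaction's barrier by +13.7 and the second reaction's by 0.0 kcal/mol: the first reaction's step is the higher by 13.7 kcal/mol. The new bonds C8-C7 and O2-C9 join acetic acid and isobutene into one structure at the saddle point. Of the first reaction's step of +13.7 kcal/mol from enthalpy to free energy (harmonic, 1 atm), translation gives +10.7, rotation +5.5, the vibrations -2.5 kcal/mol. C5-O3 forms within the tert-butyl species, which is one molecule at the start and still one structure at its saddle point. The second reaction: translation 0.0, rotation 0.0, vibrations 0.0 kcal/mol: together the step of 0.0 kcal/mol from enthalpy to free energy (harmonic, 1 atm). With the two molecules of acetic acid and isobutene beside the one tert-butyl species, of the two steps from enthalpy to free energy, the motion of whole molecules (translation and rotation) gives +16.2 in the first reaction and 0.0 kcal/mol in the second reaction: in the first reaction the vibrations give back a part of what the lost motion costs. For the two drawn reactions, acetic acid with isobutene against the lone tert-butyl species, the step from enthalpy to free energy is the higher for the reaction from two molecules, as in 100 of 100 pairs of this kind. At the saddle point the two partners are one structure: what were free motions of two whole molecules are vibrations of one; that costs entropy, and so free energy at 298.15 K.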